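`[N-:3]=[N+:9]=[O:1].CO[C:7]1=[CH:8]CCCC1`

We begin at the board with the ring of five reacting atoms in which the bonds change: O1, N9, N3, C8 and C7, in that order around the ring, with C7 joined back to O1. Here is the reaction as we write it up: `[N-:3]=[N+:9]=[O:1].CO[C:7]1=[CH:8]CCCC1>>CO[C@:7]12CCCC[C@H:8]1[N:3]=[N:9][O:1]2`. The step drawn here, read from left to right, is a 1,3-dipolar cycloaddition of nitrous oxide to an alkene.

On the left stands `[N-:3]=[N+:9]=[O:1]`, a chain of three atoms with N9 in the middle, N3 at one end and O1 at the other. N3 carries the formal negative charge and N9 the formal positive charge. Beside it we have `CO[C:7]1=[CH:8]CCCC1`, a six-membered carbon ring with a double bond between C7 and C8 and the methoxy group on C7. C8 carries one hydrogen. Two bonds form: O1-C7 forms at the carbon with the methoxy group, and N3-C8 forms at the other end of the double bond. C7-C8 drops to a single bond, and O1-N9 drops to a single bond. In the drawn product, `CO[C@:7]12CCCC[C@H:8]1[N:3]=[N:9][O:1]2`, a new five-membered ring shares C7-C8 with the six-membered ring, and C7 still carries the methoxy group.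

We now walk the path from the reactant end onward. One note goes at the top of the board: what follows is electronic energy at B3LYP-D3(BJ)/def2-SVP in the gas phase wherever nothing else is named, with each barrier counted from the complex of the two partners. A second note stands next to it: by bond order is meant the Wiberg bond order in the IAO basis.

We put our marker on O1 and C7, and on N3 and C8. At 23% of the stretch of the path in which the bonds change the electronic energy at B3LYP-D3(BJ)/def2-SVP in the gas phase is 21.8 kcal/mol above the complex of the two partners, with O1-C7 at 2.37 Å (bond order 0.13), N3-C8 at 2.16 Å (0.26).

Where does the transition state lie? The transition state comes at 38% of the stretch of the path in which the bonds change. Is that position early or late? Judged by how far the bond changes have come, the transition state is early. How high is the saddle point? The climb to it comes out as a barrier of 23.9 kcal/mol in electronic energy above the complex of the two partners at B3LYP-D3(BJ)/def2-SVP in the gas phase. Right beside it stands a barrier of 28.4 kcal/mol in electronic energy above the complex of the two partners at ωB97M-V/def2-TZVP//B3LYP-D3(BJ)/def2-SVP in the gas phase.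

Which of the two new bonds has come further at that saddle point? N3-C8 is further along than O1-C7 at the transition state. And do O1-C7 and N3-C8 change together, or one after the other? Along the path O1-C7 lags behind N3-C8. At what point of the stretch does each of them reach half of its change? N3-C8 reaches half of its change at 39% of the stretch of the path in which the bonds change, and O1-C7 reaches half of its change at 65% of that stretch. As for the overall form of the profile, the path runs in one stage.

Now the marker returns to O1-C7 and N3-C8. At 99% of the stretch of the path in which the bonds change the electronic energy at B3LYP-D3(BJ)/def2-SVP in the gas phase is 3.6 kcal/mol below the complex of the two partners, with O1-C7 at 1.54 Å (bond order 0.82), N3-C8 at 1.50 Å (0.96). At 99% of that stretch the path is not yet at its end: the energy there lies 4.5 kcal/mol above the minimum at the product end of the path. The calculation gives a reaction energy in electronic energy between the minima at the two ends of the path at B3LYP-D3(BJ)/def2-SVP in the gas phase that comes to -8.1 kcal/mol. With the geometries unchanged, a better level, ωB97M-V/def2-TZVP, gives this step a reaction energy of -15.8 kcal/mol.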